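In the structure as drawn, `O=[C:1]1[CH2:6][CH2:9][C@@H:7]1c1ncco1`, the carbonyl carbon C1 stands in a four-membered ring, and the one substituent on that ring sits on C7, directly next to C1. This substituent is an oxazole ring, five-membered, with one nitrogen and one oxygen, attached through the carbon that lies between those two heteroatoms. C7 also carries one hydrogen and is the stereocentre of the molecule. On its other side C1 is joined to C6, a methylene carbon, and C6 is joined to C9, a second methylene carbon, which closes the ring back to C7. The ring thus runs C1, C6, C9, C7, and all four of its atoms are reacting atoms. The carbonyl oxygen sits on C1 and the oxazole ring on C7, while C6 and C9 bear hydrogens alone.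

The reaction takes this ring apart into two molecules, `O=[C:1]1[CH2:6][CH2:9][C@@H:7]1c1ncco1>>O=[C:1]=[CH:7]c1ncco1.[CH2:6]=[CH2:9]`. C7-C9 breaks and C6-C1 breaks, which opens the ring at two opposite sides. The two remaining ring bonds stay in place: C7-C1 rises to a double bond and C9-C6 rises to a double bond. C1 and C7 leave with the oxygen and the oxazole ring as `O=[C:1]=[CH:7]c1ncco1`, a ketene, in which C1 has double bonds to oxygen and to C7. The stereocentre at C7 is gone in this product as drawn. C6 and C9 leave as `C=C`, ethene, each carbon a methylene end with its two hydrogens. The oxazole ring is drawn the same on both sides of the arrow, and none of its bonds stands among those that change. The drawn ends say nothing of when each of the four bond changes happens along the path. The oxazole ring ends on the ketene, bonded to C7, and the ethene consists of the two former methylene carbons.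

This reaction's class has a card, which rests on 32 reactions of our own computing; each is, as drawn, a [2+2] cycloreversion of a cyclobutanone to a ketene and an alkene, and has a path that joins its two ends; all of them start from a 2-substituted cyclobutanone or a 3-substituted cyclobutanone. The level is ωB97M-V/def2-TZVP//B3LYP-D3(BJ)/def2-SVP in the gas phase, the energies are electronic, and a barrier counts from the minimum at the reactant end of the path. The card's median barrier is 55.2 kcal/mol, and eight of ten of its barriers lie between 49.3 kcal/mol and 58.6 kcal/mol. Tried on its own members, each left out in turn, the median of the others misses the calculated barrier by 3.6 kcal/mol on the mean; 41% of these estimates lie within two kcal/mol. This reaction's own estimate, made without it, is 55.3 kcal/mol. Calculated, the barrier is 53.2 kcal/mol. Among the card's barriers this one lies inside the span that holds eight of ten. The estimate came out 2.1 kcal/mol too high, a miss smaller than the card's mean error of 3.6 kcal/mol. At the saddle point, C7-C9 measures 2.46 Å to 2.65 Å in eight of ten of the card's reactions, 2.58 Å by the card's estimate and 2.57 Å in the calculation; C6-C1 measures 1.68 Å to 1.81 Å in eight of ten of the card's reactions, 1.73 Å by the card's estimate and 1.64 Å in the calculation. Judged by how far the bond changes have come, the transition state is central.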